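`C1CC1[C:4]1=[CH:7][CH:1]=[CH:2][C@@H:8]1[SiH3:6]>>C1CC1[C@:4]1([SiH3:6])[CH:8]=[CH:2][CH:1]=[CH:7]1`

`CO[C:4]1=[CH:7][CH:1]=[CH:2][C@@H:8]1[SiH3:6]>>CO[C@@:4]1([SiH3:6])[CH:7]=[CH:1][CH:2]=[CH:8]1`

The two reactions drawn here belong to one class: read from left to right, each is a [1,5]-sigmatropic shift of a silyl group around a cyclopentadiene ring.

The single change between the two structures is the group on C4: a cyclopropyl ring in the cyclopropyl member, and a methoxy group, attached through its oxygen, in the methoxy member. Each reactant is a cyclopentadiene ring. Its one saturated ring carbon, C8, bears the silyl group and a hydrogen, and C4 is its direct neighbour in the ring. In both members, Si6-C8 breaks and Si6-C4 forms. C4-C7 drops to a single bond and C1-C2 drops to a single bond; C8-C2 rises to a double bond and C7-C1 rises to a double bond. The varied group thus stands directly on the atom that gains a bond to silicon, and that atom is bonded to C8, the atom that loses one. Each product is again a cyclopentadiene, now with C4 as its saturated ring carbon, bearing both the silyl group and the varied group, while C8 keeps its hydrogen.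

Both media use one set of geometries, optimised in the gas phase; the barriers are given in electronic energy, all of them at B3LYP-D3(BJ)/def2-SVP; gaps of 1.0 kcal/mol or less are left uncalled; either member's barrier starts from the reactant at its lowest located minimum.

In the gas phase the barrier is 15.3 kcal/mol for the cyclopropyl member and 20.9 kcal/mol for the methoxy member, a gap of 5.6 kcal/mol with the cyclopropyl member as the lower.

In a conductor-like polarizable continuum model of acetonitrile, the cyclopropyl member has a barrier of 15.2 kcal/mol and the methoxy member one of 20.9 kcal/mol; between the two lies a gap of 5.7 kcal/mol, the cyclopropyl member being the lower.

The barriers move by -0.1 kcal/mol for the cyclopropyl member and by 0.0 kcal/mol for the methoxy member between the gas phase and the conductor-like model of acetonitrile; the methoxy member's barrier less the cyclopropyl member's makes a gap of +5.6 kcal/mol before the change and of +5.7 kcal/mol after, a move of 0.1 kcal/mol.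

For the 132 pairs counted in this class, which 107 reactions make up, a single barrier moves by a median of 0.1 kcal/mol, the gap of a pair by a median of 0.2 kcal/mol, signs left aside; eight of ten gaps stay within 0.5 kcal/mol; among the 98 pairs with a called gap in the gas phase the order is the same in the conductor-like model of acetonitrile for 95, the other way round for none and too close to call for 3; the count takes in this pair too.

Turning to a further pair of the class, the gap in the gas phase carries over to the conductor-like model of acetonitrile as it is, within 0.5 kcal/mol in eight cases of ten; the barriers themselves move no further in this class: 0.1 kcal/mol in the median against 0.2 kcal/mol; none of these numbers says how accurate the continuum model is.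

Here the gap moves by 0.1 kcal/mol, which is within the allowance of 0.5 kcal/mol; the cyclopropyl member has the lower barrier in the gas phase and in the conductor-like model of acetonitrile alike: the order holds.

How often such an estimate holds was counted on some computed cases of the class; for further cases it may hold less often.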